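What can be read off the drawing, before any number is trusted? The reaction of the methyl member is `COC(=O)[N:7]=[N+:8]=[N-:6].C[CH:2]=[CH2:3]>>COC(=O)[N:7]1[N:8]=[N:6][C@H:2](C)[CH2:3]1`. The azide `COC(=O)[N:7]=[N+:8]=[N-:6]` carries its ester group on N7, and its far end, N6, lies beyond N8. The alkene `[CH2:3]=[CH:2]C` has a methyl group on C2, and C3 is a methylene end. N7-C3 forms and N6-C2 forms, and the ring of the product `COC(=O)N1C[C@@H](C)N=N1` holds five atoms.

The second member changes one thing: `[CH2:3]=[CH:2]C(=O)N(C)C` has a dimethylcarbamoyl group in place of that methyl group. The azide stays. The change sits on C2 itself, an atom that takes a new bond in this step. The carbonyl of the new group stands directly on C2, beside the C3-C2 double bond.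

What would one guess from that alone? The forecaster reasoned that conjugation of the double bond with the carbonyl should bring the barrier down, because that group could accept the negative character building up at the transition state. The forecaster thought that the bond from N6 to the amide-bearing carbon would blunt part of that benefit. It thought that the size of the group beside that forming bond would add some cost. It judged that a dimethylamide would be a weaker acceptor than an ester and that the electron-poor azide would also limit the advantage. The forecaster concluded that the electronic gain would outweigh these costs and that the dimethylcarbamoyl member would have the lower barrier. It guessed a figure for that gap too.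

Unless something else is named, an energy here is an electronic energy at ωB97M-V/def2-TZVP on geometries from B3LYP-D3(BJ)/def2-SVP in the gas phase and a barrier is counted from the separated molecules. The blind forecast that the dimethylcarbamoyl member would have the lower barrier holds: the barrier in electronic energy above the separated molecules at ωB97M-V/def2-TZVP//B3LYP-D3(BJ)/def2-SVP in the gas phase for the dimethylcarbamoyl member, 16.5 kcal/mol, is lower than that for the methyl member, 21.1 kcal/mol. As to the spacing of the two barriers, the barrier in electronic energy above the separated molecules at ωB97M-V/def2-TZVP//B3LYP-D3(BJ)/def2-SVP in the gas phase of the dimethylcarbamoyl member lies 4.6 kcal/mol below that of the methyl member. On the size of the gap, the blind forecast of 2.0 kcal/mol for the gap by which the dimethylcarbamoyl member would lie below the other, both barriers taken in electronic energy above the separated molecules at ωB97M-V/def2-TZVP//B3LYP-D3(BJ)/def2-SVP in the gas phase, came out 2.6 kcal/mol too small.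

What has to be known next is what differs at the saddle points themselves, and for that the forming bonds must be taken one at a time. The bond orders are of Wiberg's kind, in the IAO basis, at B3LYP-D3(BJ)/def2-SVP. The change was made on C2, and N6-C2 is the bond to look at. In the calculation, N6-C2 at the transition state of the dimethylcarbamoyl member, 2.25 Å, is longer than that bond at the transition state of the methyl member, 2.15 Å. What of N7-C3, at the methylene end? In the optimised structures, N7-C3 at the transition state of the dimethylcarbamoyl member, 2.10 Å, is shorter than that bond at the transition state of the methyl member, 2.17 Å.

Are the two forming bonds matched within each member? For the methyl member, N7-C3 at the transition state of the methyl member, 2.17 Å, and N6-C2, 2.15 Å, are about the same. For the dimethylcarbamoyl member, N6-C2 at the transition state of the dimethylcarbamoyl member, 2.25 Å, is longer than N7-C3, 2.10 Å. Lengths are one gauge of progress, and bond orders are another. By that other gauge, N7-C3 and N6-C2 are about equally far along at the transition state of the dimethylcarbamoyl member. The two members are about the same in the mean share of their change in bond order that the two forming bonds have made and the synchronicity, all at the transition state. Along the path, the transition state is early in both members.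

Where does the step end? The reaction energy in electronic energy between the separate, relaxed molecules of the two sides at ωB97M-V/def2-TZVP//B3LYP-D3(BJ)/def2-SVP in the gas phase for the methyl member, -32.2 kcal/mol, and that for the dimethylcarbamoyl member, -32.3 kcal/mol, are about the same. How far does the order of the barriers hang on the method used for the energies? In the energies from the geometry step, the barrier in electronic energy above the separated molecules at B3LYP-D3(BJ)/def2-SVP in the gas phase for the methyl member, 13.9 kcal/mol, is higher than that for the dimethylcarbamoyl member, 9.5 kcal/mol.

Does the N6-C2 distance at the transition state go along with the barrier in this pair?

In this pair the lower barrier in electronic energy above the separated molecules at ωB97M-V/def2-TZVP//B3LYP-D3(BJ)/def2-SVP in the gas phase goes with the longer N6-C2 distance at the transition state.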